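`CCC(CC)[S@@H+:6][SiH2-:1]>>CCC(CC)[S:6][SiH3:1]`

`Fc1cccc(C(c2cccc(F)c2)[S@@H+:6][SiH2-:1])c1>>Fc1cccc(C(c2cccc(F)c2)[S:6][SiH3:1])c1`

Read from left to right, both reactions drawn here are of one class: each is a shift of a hydrogen from sulfur to silicon in the Lewis adduct of a silylene with a single thiol molecule, the second half of the insertion into the S-H bond, computed in the gas phase.

What stays the same in the ethyl member and the 3-fluorophenyl member is the reacting core. Each reactant has a sulfur atom, S6, bonded to three partners: the silicon atom Si1, the hydrogen H6 and one carbon of the organic part. As drawn, S6 bears a formal positive charge and Si1, which carries two hydrogens of its own, bears a formal negative charge. In both reactions the bond Si1-H6 forms and the bond S6-H6 breaks, in the same step. The bond Si1-S6 is drawn single on each side of the arrow.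

The difference lies in what the carbon on S6 carries. In the ethyl member that carbon bears one hydrogen and two ethyl groups. In the 3-fluorophenyl member it bears one hydrogen and two 3-fluorophenyl groups, each a benzene ring with its fluorine meta to the point of attachment. The changed group therefore occurs twice in each molecule. The carbon that carries it is bonded to S6, an atom that loses a bond, and this carbon neither gains nor loses a bond itself. Each changed group stands two bonds away from S6. In each product S6 is a neutral sulfur joined to that carbon and to Si1, and Si1 carries three hydrogens, the former H6 among them, with no formal charge on either atom.

The barriers are given at B3LYP-D3(BJ)/def2-SVP, in the gas phase, all of them; the geometries come from B3LYP-D3(BJ)/def2-SVP for both kinds of energy, the harmonic frequencies from the same level; the two barriers have the same kind of zero: the reactant at its lowest located minimum; a gap is called only where it is larger than 1.0 kcal/mol; zero-point-corrected means that the zero-point energy of the harmonic vibrations is added to the electronic energy.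

In electronic energy the barrier is 16.3 kcal/mol for the ethyl member and 14.8 kcal/mol for the 3-fluorophenyl member, a gap of 1.5 kcal/mol with the 3-fluorophenyl member as the lower.

In the zero-point-corrected energy one finds a barrier of 14.1 kcal/mol for the ethyl member and of 12.4 kcal/mol for the 3-fluorophenyl member: the two lie 1.7 kcal/mol apart, and the 3-fluorophenyl member has the lower barrier.

From electronic energy to the zero-point-corrected energy the ethyl member's barrier moves by -2.2 kcal/mol and the 3-fluorophenyl member's by -2.4 kcal/mol; taken as the 3-fluorophenyl member's barrier less the ethyl member's, the gap is -1.5 kcal/mol in electronic energy and -1.7 kcal/mol in the zero-point-corrected energy, a move of 0.2 kcal/mol.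

Across 123 counted pairs of 117 reactions in this class, the sizes of the moves have these medians: 2.3 kcal/mol for a barrier, 0.1 kcal/mol for a gap; for eight of ten gaps the move is 0.2 kcal/mol or less; the order that is called in electronic energy, in 50 pairs, stands in the zero-point-corrected energy in 49, is turned round in none and is too close to call in 1; this pair is among those counted.

As for a further pair of this class, the gap in the zero-point-corrected energy is estimated as the gap in electronic energy, plus or minus 0.2 kcal/mol in eight cases of ten; a barrier by itself moves by 2.3 kcal/mol in the median, at least twice as far as a gap (0.1 kcal/mol); these numbers leave aside how near the harmonic treatment comes to the truth.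

Worked on this pair: a move of 0.2 kcal/mol, within the allowance of 0.2 kcal/mol; the order of the two holds, with the 3-fluorophenyl member the lower in electronic energy as in the zero-point-corrected energy.

How often such an estimate holds was counted on some computed cases of the class; for further cases it may hold less often.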